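Which bonds change in the step `CC(=O)[N-:4][N+:7](C)=[CH2:2].C[C:1](C#N)=[CH2:9]>>CC(=O)[N:4]1[N:7](C)[CH2:2][C@@:1](C)(C#N)[CH2:9]1`, and what barrier does it have?

The nitrogen N4 of `[CH2:2]=[N+:7](C)[N-:4]C(C)=O` carries an acetyl group and a formal negative charge. Its neighbour N7 carries a methyl group and a formal positive charge, and N7 is doubly bonded to the methylene carbon C2. N4, N7 and C2 therefore make up a chain of three atoms, with both formal charges on its two nitrogens. In `[CH2:9]=[C:1](C)C#N` the carbon C1 carries a methyl group and a cyano group, and C1 is doubly bonded to the methylene carbon C9, which bears two hydrogens.

As drawn, from left to right, this step is a 1,3-dipolar cycloaddition of an azomethine imine to an alkene.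

Two bonds form in this step, each joining one end of the three-atom chain to one end of the carbon-carbon double bond. C2-C1 is a new bond from the methylene carbon of the chain to the alkene carbon that bears the methyl and cyano groups. N4-C9 is a new bond from the acetylated nitrogen to the methylene end of the alkene. C2-N7 drops to a single bond, and C1-C9 drops to a single bond.

The product `CC(=O)[N:4]1[CH2:9][C@:1](C)(C#N)[CH2:2][N:7]1C` is a five-membered ring of two adjacent nitrogens and three carbons, uncharged as drawn. N4 now bears the acetyl group, N7 and C9, and N7 bears the methyl group, N4 and C2. C1 bears the methyl group, the cyano group, C2 and C9, and it is a stereocentre.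

Geometries from B3LYP-D3(BJ)/def2-SVP; on them electronic energies in the gas phase, barriers from the separated molecules. This step's numbers are for its exo transition state, which lies above the endo one.

0.0 kcal/mol: by so much this step's barrier moves from M06-2X/def2-TZVP, 10.7 kcal/mol, to ωB97M-V/def2-TZVP, 10.7 kcal/mol.

Over 95 steps of the class, computed alike, that change has a median of -0.2 kcal/mol; its middle eight tenths run from -0.7 kcal/mol to +0.1 kcal/mol: this step lies inside that span.

A small median move, -0.2 kcal/mol: what counts on a next step of this class computed alike is the allowance, 0.5 kcal/mol around the barrier at M06-2X/def2-TZVP with the median added: it held in eight of ten or more of these steps.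

For this step too the sum came within the allowance: 10.5 kcal/mol, 0.2 kcal/mol from its barrier at ωB97M-V/def2-TZVP; with nothing added the two barriers lie 0.0 kcal/mol apart; this step is one of the 95 steps counted.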